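I start with what is drawn. The first molecule is `C1CC1[N+:1](=[CH2:8])[O-:2]`. N1 carries a cyclopropyl group, a formal positive charge, the oxide O2 and the methylene C8. C8 bears only hydrogens. The second molecule is `O=C1OC[CH:9]=[CH:3]1`, a five-membered lactone. C3 sits next to the carbonyl carbon. C9 sits next to the ring methylene that leads to the ring oxygen. The product is `O=C1OC[C@H:9]2[CH2:8][N:1](C3CC3)[O:2][C@@H:3]12`. C8-C9 forms. O2-C3 forms. C8-N1 drops to a single bond, and C9-C3 drops to a single bond. The reacting atoms make a ring of five at the saddle point, and its shape is exo.

How high is the climb? The forecaster reasoned that the carbonyl next to the alkene should ease the addition compared with a plain alkene. It thought the cyclopropyl group on nitrogen would neither help nor hurt. For the reaction energy the forecaster argued that two new single bonds should outweigh the pi bonds given up.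

Now I need a convention: unless something else is named, an energy here is an electronic energy at ωB97M-V/def2-TZVP on geometries from B3LYP-D3(BJ)/def2-SVP in the gas phase, and a barrier is counted from the separated molecules. With that fixed, the saddle point stands for a 13.8 kcal/mol barrier in electronic energy above the separated molecules at ωB97M-V/def2-TZVP//B3LYP-D3(BJ)/def2-SVP in the gas phase. On the height, the blind forecast of 14.5 kcal/mol for the barrier in electronic energy above the separated molecules at ωB97M-V/def2-TZVP//B3LYP-D3(BJ)/def2-SVP in the gas phase came out 0.7 kcal/mol too high, which counts as a hit. The blind forecast of -31.0 kcal/mol for the reaction energy in electronic energy between the separate, relaxed molecules of the two sides at ωB97M-V/def2-TZVP//B3LYP-D3(BJ)/def2-SVP in the gas phase came out 0.7 kcal/mol too low, which counts as a hit.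

Next I change the kind of energy. Zero-point energy is the vibrational energy that a molecule keeps even in its lowest state. Here going from electronic energy to electronic energy with zero-point energy at B3LYP-D3(BJ)/def2-SVP in the gas phase raises the barrier, counted from the separated molecules, by 1.5 kcal/mol. One kind further, going from electronic energy to enthalpy at B3LYP-D3(BJ)/def2-SVP in the gas phase moves the barrier, counted from the separated molecules, by 1.0 kcal/mol, which counts as about the same. Then the free energy: going from electronic energy to free energy (harmonic, 1 atm) at B3LYP-D3(BJ)/def2-SVP in the gas phase raises the barrier, counted from the separated molecules, by 14.1 kcal/mol. With the low modes treated differently I get a 28.5 kcal/mol barrier in free energy (low modes after Grimme, 1 atm) above the separated molecules at ωB97M-V/def2-TZVP//B3LYP-D3(BJ)/def2-SVP in the gas phase. Changing the standard state leaves a 26.6 kcal/mol barrier in free energy (low modes after Grimme, 1 M) above the separated molecules at ωB97M-V/def2-TZVP//B3LYP-D3(BJ)/def2-SVP in the gas phase.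

Last, I move the starting point of the count. The same saddle point then means a 17.2 kcal/mol barrier in electronic energy above the complex of the two partners at ωB97M-V/def2-TZVP//B3LYP-D3(BJ)/def2-SVP in the gas phase.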